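I start with the ring of atoms in which the bonds change, and for that I write the reaction down: `Br[C:6]#[N+:1][O-:2].CO[C:3](C)=[CH2:9]>>CO[C@:3]1(C)[O:2][N:1]=[C:6](Br)[CH2:9]1`. On the left, C6 carries bromine and is triple-bonded to N1, and N1 carries O2. In the second molecule, C3 carries a methoxy group and a methyl group, and C9 is the methylene end of the double bond. At the saddle point, C6, N1, O2, C3 and C9 form a ring of five atoms. Two bonds form: C6-C9 and O2-C3. C9-C3 drops to a single bond. C6-N1 is drawn triple on the left and double on the right. Bromine stays on C6.

The step drawn here, read from left to right, is a 1,3-dipolar cycloaddition of a nitrile oxide to an alkene.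

I have the bonds, so now the open questions. How high is the climb to this saddle point? How far does that number differ from level to level? What does each level give for the reaction energy?

The saddle point and the minima on both sides were optimised at B3LYP-D3(BJ)/def2-SVP. Every other level here is a single point on those structures. The level is B3LYP-D3(BJ)/def2-SVP in the gas phase, the energies are given in electronic energy and a barrier is counted from the separated molecules, unless something else is named.

I begin with the geometry's own level. The calculation gives a barrier of 5.8 kcal/mol in electronic energy above the separated molecules at B3LYP-D3(BJ)/def2-SVP in the gas phase. For the whole step I note a reaction energy that comes to -53.1 kcal/mol in electronic energy between the separate, relaxed molecules of the two sides at B3LYP-D3(BJ)/def2-SVP in the gas phase.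

Now the other levels, name by name. I ask each the same three things: what barrier, what reaction energy, what shift against the geometry's own level?

I take the first name. Here I find a barrier of 9.4 kcal/mol in electronic energy above the separated molecules at B3LYP/6-31G(d)//B3LYP-D3(BJ)/def2-SVP in the gas phase. The step as a whole has a reaction energy that comes to -52.9 kcal/mol in electronic energy between the separate, relaxed molecules of the two sides at B3LYP/6-31G(d)//B3LYP-D3(BJ)/def2-SVP in the gas phase. With B3LYP-D3(BJ)/def2-SVP as the reference, B3LYP/6-31G(d)//B3LYP-D3(BJ)/def2-SVP gives a barrier, counted from the separated molecules, that is 3.6 kcal/mol higher, in electronic energy in the gas phase.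

I turn to the pair that shares a name. The saddle point stands at a barrier of 9.5 kcal/mol in electronic energy above the separated molecules at M06-2X/6-31G(d)//B3LYP-D3(BJ)/def2-SVP in the gas phase. For the two ends of the step I write down a reaction energy that comes to -65.9 kcal/mol in electronic energy between the separate, relaxed molecules of the two sides at M06-2X/6-31G(d)//B3LYP-D3(BJ)/def2-SVP in the gas phase. With B3LYP-D3(BJ)/def2-SVP as the reference, M06-2X/6-31G(d)//B3LYP-D3(BJ)/def2-SVP gives a barrier, counted from the separated molecules, that is 3.7 kcal/mol higher, in electronic energy in the gas phase.

Then I take its partner. The partner yields a barrier of 13.8 kcal/mol in electronic energy above the separated molecules at M06-2X/def2-TZVP//B3LYP-D3(BJ)/def2-SVP in the gas phase. Beside it goes a reaction energy that comes to -56.7 kcal/mol in electronic energy between the separate, relaxed molecules of the two sides at M06-2X/def2-TZVP//B3LYP-D3(BJ)/def2-SVP in the gas phase. With B3LYP-D3(BJ)/def2-SVP as the reference, M06-2X/def2-TZVP//B3LYP-D3(BJ)/def2-SVP gives a barrier, counted from the separated molecules, that is 8.0 kcal/mol higher, in electronic energy in the gas phase.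

One more pair remains. I read a barrier of 7.2 kcal/mol in electronic energy above the separated molecules at PBE0-D3(BJ)/def2-SVP//B3LYP-D3(BJ)/def2-SVP in the gas phase. The step as a whole has a reaction energy that comes to -59.3 kcal/mol in electronic energy between the separate, relaxed molecules of the two sides at PBE0-D3(BJ)/def2-SVP//B3LYP-D3(BJ)/def2-SVP in the gas phase. With B3LYP-D3(BJ)/def2-SVP as the reference, PBE0-D3(BJ)/def2-SVP//B3LYP-D3(BJ)/def2-SVP gives a barrier, counted from the separated molecules, that is 1.4 kcal/mol higher, in electronic energy in the gas phase.

I end with its partner. Here the saddle point stands at a barrier of 9.0 kcal/mol in electronic energy above the separated molecules at PBE0-D3(BJ)/def2-TZVP//B3LYP-D3(BJ)/def2-SVP in the gas phase. For the step I note a reaction energy that comes to -57.3 kcal/mol in electronic energy between the separate, relaxed molecules of the two sides at PBE0-D3(BJ)/def2-TZVP//B3LYP-D3(BJ)/def2-SVP in the gas phase. With B3LYP-D3(BJ)/def2-SVP as the reference, PBE0-D3(BJ)/def2-TZVP//B3LYP-D3(BJ)/def2-SVP gives a barrier, counted from the separated molecules, that is 3.2 kcal/mol higher, in electronic energy in the gas phase.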